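In `C=[C:6]1[CH-:2][CH2:9][N@@H+:4]1C>>C=[C:6]([CH:2]=[CH2:9])[NH:4]C`, which bonds between the labelled atoms are made and broken, and how high is the barrier for that change?

In this step, as in every member of its class, a carbon-nitrogen bond breaks and a carbon-carbon single bond becomes a double bond; the members are steps that start from one molecule, all from a public data set and recomputed here. For the class it counts which bonds change and which of them share an atom, nothing else in the molecule; no member has more than 10 non-hydrogen atoms.

Start with the bonds themselves: N4-C9 breaks, and C2-C9 rises to a double bond. Now look at what carries them. The reactant is one neutral molecule drawn with two formal charges, a positive charge on N4 and a negative charge on C2. Its ring has four atoms, running N4, C9, C2, C6 and back to N4. N4 bears one hydrogen and a methyl group, and its two ring bonds go to C6 and C9. C2 is a ring carbon with one hydrogen and the negative charge. C9 is a ring methylene, with two hydrogens, placed between C2 and N4. C6 bears a methylene group outside the ring through a double bond, and it is joined to both N4 and C2. In the product both formal charges are gone and the ring is open: C2 and C9 now make up a vinyl group on C6, with C9 at its end, and N4 is a neutral secondary amine nitrogen on C6, with its hydrogen and its methyl group.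

Gas phase, electronic energies, barriers from the minimum at the reactant end of the path; the geometries come from B3LYP-D3(BJ)/def2-SVP. This step's barrier reads 8.6 kcal/mol at B3LYP-D3(BJ)/def2-SVP and 11.2 kcal/mol at ωB97M-V/def2-TZVP, a move by +2.6 kcal/mol. That move has a median of +2.2 kcal/mol in its class (87 steps computed alike) and runs from +0.6 kcal/mol to +4.3 kcal/mol in eight of ten: this step lies inside that span. What carries over to a next step computed alike is the barrier at B3LYP-D3(BJ)/def2-SVP plus the class's median, with an allowance of 2.1 kcal/mol, as an estimate of the barrier at ωB97M-V/def2-TZVP: the sum lay that near in eight of ten or more of the steps counted. Left as it stands, this step's 8.6 kcal/mol at B3LYP-D3(BJ)/def2-SVP lies 2.6 kcal/mol from its barrier at ωB97M-V/def2-TZVP; adding the median gives 10.8 kcal/mol and leaves 0.4 kcal/mol: within the allowance. The 87 steps counted include this step.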